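The reaction as drawn, `CCOC(=O)[C@@:7]1(C(F)(F)F)[CH2:2][C:6](=O)[O:4]1>>CCOC(=O)[C:7](C(F)(F)F)=[CH2:2].O=[C:6]=[O:4]`, has a trifluoromethyl group and an ethyl ester group on the ring carbon C7, two hydrogens on C2, and an exocyclic carbonyl oxygen on C6. The step drawn here, read from left to right, is a loss of carbon dioxide from a beta-lactone ([2+2] cycloreversion to an alkene). The reactant, `CCOC(=O)[C@@:7]1(C(F)(F)F)[CH2:2][C:6](=O)[O:4]1`, is a single molecule, a cyclic ester with a four-membered ring, and that ring contains one oxygen atom. Its ring runs from C7 through C2 and C6 to O4 and closes on C7, and C6 is the carbonyl carbon of the lactone. C7 is a stereocentre in the reactant, drawn with one configuration, and it is no stereocentre in the alkene. The product side has two separate molecules. One is `[CH2:2]=[C:7](C(=O)OCC)C(F)(F)F`, an alkene whose methylene end is C2 and whose other end is C7. The other is `O=[C:6]=[O:4]`, carbon dioxide, which contains C6, O4 and the exocyclic oxygen of the lactone carbonyl. Two bonds of the ring break: C2-C6 and C7-O4. C2-C7, a single bond in the ring, rises to a double bond and is the new alkene bond of the product side. O4-C6 rises to a double bond as well, and C6 bears two carbon-oxygen double bonds on the product side. The geometries, the harmonic frequencies and the energies all come from one level, B3LYP-D3(BJ)/def2-SVP in the gas phase; throughout this class one molecule becomes two; each reaction energy is the difference between the separate, relaxed molecules of the two sides: what the product side has, less what the reactant side has. In electronic energy the reaction energy is -14.4 kcal/mol, with zero-point energy -16.6 kcal/mol: this step's correction comes to -2.2 kcal/mol. The correction is a change in zero-point energy, the energy that every vibration keeps even at absolute zero: one molecule ends as two, so some vibrations have turned into free motion, and the product side holds less zero-point energy. Whatever the class, over 8,144 computed steps in which one molecule becomes two, the largest with 24 non-hydrogen atoms, -3.8 kcal/mol is the median correction, and from -5.0 kcal/mol to -2.4 kcal/mol lie four in five; without a class to go by, the estimate is the electronic reaction energy less 3.8 kcal/mol, give or take 1.4 kcal/mol. Narrowed to this class (172 counted steps) the median correction is -2.6 kcal/mol and four in five fall between -3.2 kcal/mol and -2.3 kcal/mol; the step told here stands over that range. To estimate the reaction energy with zero-point energy of a further step of this class, take 2.6 kcal/mol off its electronic reaction energy and allow 0.6 kcal/mol, that range's farthest reach from its median; the two margins come from how far the corrections scatter; the error of the level itself is in neither. The coarser rule, worked on this step, gives -18.2 kcal/mol where the calculation has -16.6 kcal/mol: 1.6 kcal/mol apart, outside the coarser rule's margin of 1.4 kcal/mol. The class's rule, worked likewise: -14.4 kcal/mol less 2.6 kcal/mol gives -17.0 kcal/mol, 0.4 kcal/mol from the computed -16.6 kcal/mol, inside the class's margin of 0.6 kcal/mol; on this step the class's rule is the closer of the two; since the class's margin is the longer side of the class's range, a step beyond the end nearer the median can still lie inside that margin.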